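`COC(=O)[C:9]1=[CH:1]C[CH:7]=[CH:4]1.C[CH:3]=[O:2]>>COC(=O)[C:9]1=[CH:4][C@@H:7]2C[C@H:1]1[O:2][C@H:3]2C`

`COC(=O)[C:9]1=[CH:1]C[CH:7]=[CH:4]1.FC(F)(F)[CH:3]=[O:2]>>COC(=O)[C:9]1=[CH:4][C@H:7]2C[C@@H:1]1[O:2][C@@H:3]2C(F)(F)F`

One class holds both reactions shown: taken from left to right as drawn, either one is a hetero-Diels-Alder reaction of a diene with a heterodienophile.

Same in the methyl member and the trifluoromethyl member: the left-hand side holds a five-membered carbon ring with the ester group on C9, double bonds C9-C1 and C7-C4, and one methylene carbon joining C1 to C7. Beside that ring stands an aldehyde, with C3 double-bonded to O2. The right-hand side of each member is one bicyclic molecule.

Two bonds form in both reactions: C7-C3 and C1-O2. What is gone from the left-hand side is three double bonds: C9-C1, C7-C4 and C3-O2 each drop to a single bond. C4-C9 rises to a double bond. The atoms C1, C9, C4, C7, C3 and O2 now make a six-membered ring, and the methylene carbon bridges C1 and C7 across it.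

One group is changed: a methyl group on C3 in the methyl member, a trifluoromethyl group on C3 in the trifluoromethyl member. On both sides it stands directly on C3, an atom whose bonds change. On the left-hand side, C3 carries this group, a hydrogen and O2. On the right-hand side, C3 carries this group, a hydrogen, O2 and C7, which puts the group next to C7 and next to O2. In the trifluoromethyl member, the three fluorines stand one atom further off from C3, on the carbon of the group.

Both reaction energies are defined alike: the difference between the separate, relaxed molecules of the two sides, with the left-hand side subtracted; which member has the lower, that is the more negative, reaction energy is said only for differences above 1.0 kcal/mol; structures are not part of the comparison: reactants and products are the gas-phase ones in both media; neither the kind of energy nor the level changes: each number is an electronic reaction energy at B3LYP-D3(BJ)/def2-SVP.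

The reaction energies in the gas phase are -9.1 kcal/mol (the methyl member) and -19.2 kcal/mol (the trifluoromethyl member): a difference of 10.1 kcal/mol, and the trifluoromethyl member lies lower.

In a conductor-like polarizable continuum model of toluene the reaction energy of the methyl member is -7.8 kcal/mol and that of the trifluoromethyl member -18.5 kcal/mol: a difference of 10.7 kcal/mol, and the trifluoromethyl member lies lower.

The difference, the trifluoromethyl member's reaction energy less the methyl member's, is itself a reaction energy: that of a formal exchange, the trifluoromethyl member's reaction run forwards and the methyl member's run backwards.

The shifts from the gas phase to the conductor-like model of toluene are +1.3 kcal/mol (the methyl member) and +0.7 kcal/mol (the trifluoromethyl member); the difference between the two changes by 0.6 kcal/mol, from -10.1 kcal/mol to -10.7 kcal/mol.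

For 479 pairs from 470 reactions of the class, 0.3 kcal/mol is the median size of a difference's change, 1.1 kcal/mol that of a reaction energy's shift; in eight pairs out of ten the change is 0.7 kcal/mol or less; ranking is possible in the gas phase for 337 pairs: in the conductor-like model of toluene the ranking comes out the same in 324, opposite in none, too close to call in 13; this pair was itself counted.

If the pair is a new one of this class, the difference in the gas phase serves as the estimate in the conductor-like model of toluene, to within 0.7 kcal/mol eight times out of ten; in 324 of the 337 ranked pairs the lower member stays the same; for a single reaction energy the median shift is 1.1 kcal/mol, two times the difference's 0.3 kcal/mol or more; the 0.7 kcal/mol reflects how the differences scatter, not how accurate the continuum model is.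

Carried over unchanged, this pair's difference would be off by 0.6 kcal/mol, within the 0.7 kcal/mol allowed; and the trifluoromethyl member keeps the lower reaction energy from the gas phase to the conductor-like model of toluene.

How often such an estimate holds was counted on some computed cases of the class; for further cases it may hold less often.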